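Bonds to make and break in `C/[C:4](=[CH:1]/[C:3](c1c(F)c(F)c(F)c(F)c1F)=[O:5])[O:9][SiH3:6]>>C[C:4](/[CH:1]=[C:3](/c1c(F)c(F)c(F)c(F)c1F)[O:5][SiH3:6])=[O:9]`: O5-Si6 is made, O9-Si6 is broken. As drawn, from left to right, this step is a 1,5-shift of a silyl group between the two oxygens of a silyl enol ether of a 1,3-dicarbonyl compound.

Reactant, piece by piece. Its backbone is a chain of five atoms, O9, C4, C1, C3 and O5, with the silyl group on the O9 end. O9 is an ether oxygen, singly bonded to C4 and to Si6, and Si6 bears three hydrogens. C4 carries a methyl group and is double-bonded to C1. C1 bears one hydrogen and is singly bonded to C3. C3 is a ketone carbon: O5 is its carbonyl oxygen, and its other substituent is a pentafluorophenyl ring, a six-membered carbon ring with a fluorine on each of the five positions left open by the link to C3. Both sides of the reaction hold the same atoms, one neutral molecule on each side, with no formal charge anywhere as drawn.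

The silicon changes oxygen, and the bonds along the chain change with it. C3-C1 rises to a double bond and C1-C4 drops to a single bond, so the carbon-carbon double bond now lies on the other side of C1. C4-O9 rises to a double bond and O5-C3 drops to a single bond. In the product, C4 is the ketone carbon, bearing O9 as its carbonyl oxygen along with the methyl group, and C3 is the enol ether carbon, bearing the silylated O5 along with the pentafluorophenyl ring.

Both barriers are electronic energies in the gas phase, counted from the reactant at its lowest located minimum, on geometries from B3LYP-D3(BJ)/def2-SVP. At B3LYP/def2-SVP this step's barrier is 5.9 kcal/mol, at B3LYP-D3(BJ)/def2-SVP 5.6 kcal/mol: a move by -0.3 kcal/mol. The 96 steps of its class computed alike show -0.3 kcal/mol in the median for that change, eight of ten between -0.8 kcal/mol and +0.4 kcal/mol: this step lies inside that span. A small median move, -0.3 kcal/mol: what counts on a next step of this class computed alike is the allowance, 0.7 kcal/mol around the barrier at B3LYP/def2-SVP with the median added: it held in eight of ten or more of these steps. On this step itself 5.9 kcal/mol with the median added gives 5.6 kcal/mol, 0.0 kcal/mol from the 5.6 kcal/mol at B3LYP-D3(BJ)/def2-SVP: within that allowance; without the median added the miss is 0.3 kcal/mol; this step is one of the 96 steps counted.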